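`C1[C@@]2(C)[C@](CC=C3[C@@H]2CC3)([CH:10]=[O:1])C[C@H](C1)O.[N:3]1([C:2]2CCOC[CH:9]=2)CCC[C@H]1C(=O)[OH:5]`

The substrate carries its aldehyde group on a quaternary ring carbon: C10 bears one hydrogen, is double-bonded to O1 and has that ring carbon as its only carbon neighbour. In the pyranone proline enamine, the proline nitrogen N3 is attached to C2, and C2 is double-bonded to C9, which bears one hydrogen. C2 and C9 both belong to the ring that holds the ether oxygen. The carboxylic acid sits on the proline carbon next to N3, with H5 on O5. The step as drawn is `C1[C@@]2(C)[C@](CC=C3[C@@H]2CC3)([CH:10]=[O:1])C[C@H](C1)O.[N:3]1([C:2]2CCOC[CH:9]=2)CCC[C@H]1C(=O)[OH:5]>>[C@@H]12[C@@]3([C@]([C@H:10]([OH:1])[C@H:9]4/[C:2](CCOC4)=[N+:3]4/[C@@H](CCC4)C([O-:5])=O)(C[C@H](CC3)O)CC=C1CC2)C`. Between the two sides, C10-C9 and O1-H5 are new bonds and H5-O5 is lost. C2-C9 drops to a single bond, N3-C2 turns into a double bond and C10-O1 drops to a single bond. In the product, N3 carries the positive charge and the carboxylate the negative one. What happens here is an addition of a proline enamine to an aldehyde.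

The forecaster pictured a cyclic transition state in which the acid would pass H5 to O1. It reasoned that the nitrogen lone pair and the acid would ease the attack on C10. It expected contact between the partners to offset much of the distortion cost. It argued that the neopentyl-like aldehyde and the two adjacent new centres would work against this, and that charge separation in the gas phase would receive no help. It expected the transition state to lie above the isolated molecules. For the overall energy it expected the new carbon-carbon sigma bond and the new oxygen-hydrogen bond to count for more than the cost of an iminium carboxylate in the gas phase, and it judged the step to be downhill.

The word barrier can name several numbers for this one saddle point, each correct. Barriers count from the separate molecules, as gas-phase electronic energy, if nothing else is said. The neural network potential OrbMol v2 produced the energies and structures. The first of these numbers is a barrier that comes to 7.8 kcal/mol above the separated molecules, in electronic energy. The blind guess of 8.0 kcal/mol for the barrier in electronic energy above the separated molecules ended up 0.2 kcal/mol too high. A single starting conformer lies behind the barrier.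

Next comes the kind of energy. The treatment of low modes after Grimme places each vibration's entropy between that of a harmonic oscillator and that of a free rotor, closer to the rotor the softer the vibration, while zero-point energy and enthalpy stay harmonic. Free energy brings a barrier that comes to 24.4 kcal/mol above the separated molecules, in free energy (Grimme's treatment of low modes, 1 atm and 298 K). The barrier measured from the isolated molecules rises by 16.6 kcal/mol when free energy replaces electronic energy.

The count can also begin with the two partners in contact. Electronic energy then gives a barrier that comes to 15.4 kcal/mol above the partners' complex, in electronic energy. From the partners' complex the electronic barrier is 7.6 kcal/mol higher than from the separate molecules. Free energy gives a barrier that comes to 17.9 kcal/mol above the complex of the two partners, in free energy.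

What remains is where the step goes. This step has a reaction energy that comes to -5.2 kcal/mol between the isolated, relaxed molecules of the two sides, in electronic energy. The blind forecast of -7.0 kcal/mol for the reaction energy in electronic energy between the separated, relaxed molecules of both sides proved 1.8 kcal/mol too low. The calculation also gives a reaction energy that comes to 2.4 kcal/mol between the two end minima (from the complex, not from the separated molecules), in electronic energy. The potential stands in for ωB97M-V with def2-TZVPD. To agree with DFT on similar steps, the energy of the saddle point was lowered by three tenths of a kcal/mol. The electronic energies contain no zero-point energy, and a hydrogen moves in this step.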